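Which bonds change when this molecule closes its ring, and what can I say about its barrier?

Start with the reaction as drawn, `C[C:9](=[CH2:1])[CH-:4][N+:7](C)=[CH2:6]>>C[C:9]1=[CH:4][N:7](C)[CH2:6][CH2:1]1`, and with what stands on each of its reacting atoms. As drawn, from left to right, this step is a 1,5-electrocyclisation of a C-vinyl azomethine ylide.

Read the reactant along its chain: C1, C9, C4, N7, C6. C1 is a methylene end with two hydrogens, joined by a double bond to C9. C9 carries a methyl group and has a single bond to C4. C4 bears one hydrogen and the formal negative charge, and it links C9 to N7. N7 bears a methyl group and the formal positive charge. A double bond joins N7 to C6, the other methylene end, which also has two hydrogens. So the chain has a double bond at each end, and the two formal charges stand on the neighbouring atoms C4 and N7 between those double bonds.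

Now take the bonds that change. One bond forms and none breaks. C6-C1 forms, and this new bond joins the two methylene ends. C9-C1 drops to a single bond, and N7-C6 drops to a single bond. C4-C9 rises to a double bond.

The product has a five-membered ring of four carbons and one nitrogen. In that ring, C1 and C6 are methylene carbons bonded to each other, C9 still carries its methyl group, C4 its hydrogen, and N7 its methyl group. The whole product is neutral, with the formal charges gone from C4 and N7.

On geometries from B3LYP-D3(BJ)/def2-SVP throughout: electronic energies in the gas phase, with barriers from the reactant at its lowest located minimum. This step's barrier is 11.3 kcal/mol at B3LYP/def2-SVP and 10.8 kcal/mol at B3LYP-D3(BJ)/def2-SVP: it moves by -0.5 kcal/mol. Eight of ten of the 93 steps of its class computed alike show a move between -1.0 kcal/mol and +0.1 kcal/mol, with a median of -0.5 kcal/mol: this step lies inside that span. Between B3LYP/def2-SVP and B3LYP-D3(BJ)/def2-SVP the class's median move is small, -0.5 kcal/mol: on a next step of this class computed alike it is the allowance that counts: 0.6 kcal/mol around the barrier at B3LYP/def2-SVP with the median added, as in eight of ten or more of these steps. For this step too the sum came within the allowance: 10.8 kcal/mol, 0.0 kcal/mol from its barrier at B3LYP-D3(BJ)/def2-SVP; without the median added the miss is 0.5 kcal/mol; this step is itself among the 93 steps counted.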